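`CO[C@H:9]1[C:2](=O)[CH:3]=[C:7]1OC(C)(C)C`

As drawn, a methoxy group sits on C9 and a tert-butoxy group sits on C7, each bound to its ring carbon through oxygen. C9 also carries one hydrogen and is the stereogenic centre of the molecule. C7 carries no hydrogen and is one of the two alkene carbons. The other alkene carbon, C3, bears one hydrogen and stands between C7 and the carbonyl carbon C2. C2 is bonded to C9, which closes the ring, and its carbonyl oxygen is the one group it carries.

The reactant, `CO[C@H]1C(=O)C=C1OC(C)(C)C`, is a ketone with a four-membered ring. All four ring atoms are carbon, and the ring holds one carbon-carbon double bond.

The whole change, with labels on the reacting atoms, is `CO[C@H:9]1[C:2](=O)[CH:3]=[C:7]1OC(C)(C)C>>CO/[CH:9]=[C:7](/OC(C)(C)C)[CH:3]=[C:2]=O`. The ring opens as C2-C9 breaks. C2-C3 rises to a double bond, C7-C9 rises to a double bond, and C3-C7 drops to a single bond.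

The product, `CO/[CH:9]=[C:7](\[CH:3]=[C:2]=O)OC(C)(C)C`, is an open chain in which the four former ring carbons run in the order C9, C7, C3, C2. C2 stands at one end of this chain as the ketene carbon and still carries its oxygen. C9 stands at the other end, with the methoxy group and its one hydrogen still in place, and it is a stereocentre no longer. The tert-butoxy group stays on C7, an inner carbon of the chain, and C3 keeps its hydrogen. Across C9 and C7 the product is drawn with the methoxy group and the tert-butoxy group on opposite sides, which places the methoxy group on the same side as C3.

A card of this reaction's class is counted over 35 reactions that we have computed ourselves, each with a path that joins its two ends; each is, as drawn, an electrocyclic ring opening of a cyclobutenone to a vinylketene; all of them are computed here along the path that forms the new stereogenic double bond in the (E) form, have a group bound through O, N, S or Se as their varied group, and have 12 to 16 non-hydrogen atoms in all. At ωB97M-V/def2-TZVP//B3LYP-D3(BJ)/def2-SVP in the gas phase, all energies are electronic; a barrier counts from the minimum at the reactant end of the path. On the card the middle eight tenths of the barriers run from 22.3 kcal/mol to 35.6 kcal/mol, around a median of 28.8 kcal/mol. The card's test on itself: each member is left out in turn and given the median of the others; the mean absolute error is 4.4 kcal/mol, and 31% of the estimates lie within two kcal/mol. For this reaction the estimate, the median of the other members, is 28.7 kcal/mol. Calculated, the barrier is 35.3 kcal/mol. That lies inside the span of the card's middle eight tenths. The estimate is 6.6 kcal/mol too low; this miss is larger than the card's mean error, 4.4 kcal/mol. At the saddle point, C2-C9 measures 2.11 Å to 2.20 Å in eight of ten of the card's reactions, 2.16 Å by the card's estimate and 2.15 Å in the calculation. By how far its bonds have changed, this is a late transition state.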